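`CO/[CH:3]=[CH:6]/[CH:8]=[CH2:9].C[C:5](c1ccccc1)=[S:2]`

If a diene with two different ends meets a carbon-sulfur double bond, how many ways can they join, and how high is the barrier on each way?

The ring in which the bonds change has six atoms: the four carbons C3, C6, C8 and C9 of the diene `CO/[CH:3]=[CH:6]/[CH:8]=[CH2:9]`, and the two atoms C5 and S2 of `C[C:5](c1ccccc1)=[S:2]`. C3 carries the methoxy group and C9 is the methylene end of the diene, while C5 carries a methyl group and a phenyl group.

Two bonds form, and there are two ways to pair the atoms. In one pairing sulfur goes to C3, and C9-C5 and C3-S2 form: `CO/[CH:3]=[CH:6]/[CH:8]=[CH2:9].C[C:5](c1ccccc1)=[S:2]>>CO[C@@H:3]1[CH:6]=[CH:8][CH2:9][C@:5](C)(c2ccccc2)[S:2]1`. In the other sulfur goes to C9, and C3-C5 and C9-S2 form: `CO/[CH:3]=[CH:6]/[CH:8]=[CH2:9].C[C:5](c1ccccc1)=[S:2]>>CO[C@H:3]1[CH:6]=[CH:8][CH2:9][S:2][C@:5]1(C)c1ccccc1`. Either way, C5-S2 drops to a single bond, as do C9-C8 and C6-C3, and C8-C6 rises to a double bond. In the products `CO[C@@H:3]1[CH:6]=[CH:8][CH2:9][C@:5](C)(c2ccccc2)[S:2]1` and `CO[C@H:3]1[CH:6]=[CH:8][CH2:9][S:2][C@:5]1(C)c1ccccc1` the ring as drawn has six atoms, with sulfur between C3 and C5 in the one and between C9 and C5 in the other.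

Each pairing also comes in an endo and an exo form, with phenyl as the reference group. That makes four paths from the same two molecules: endo sulfur at more-substituted end, exo sulfur at more-substituted end, exo sulfur at less-substituted end and endo sulfur at less-substituted end. How far has each new bond come at each transition state? What barrier does each path have from the common zero? And how do the endo and exo forms compare?

To say how far a bond has come, we need a measure: bond orders are Wiberg bond orders in the IAO basis, at B3LYP-D3(BJ)/def2-SVP. Take sulfur going to C3 in the endo form: C9-C5 has made 40% of its change in bond order at the transition state of the endo sulfur at more-substituted end path, and C3-S2 has made 30% of its change in bond order. For its barrier we need a convention as well: here the level is ωB97M-V/def2-TZVP//B3LYP-D3(BJ)/def2-SVP in the gas phase, energies are told in electronic energy and a barrier is measured from the separated molecules, save where something else is named. This path has an 11.7 kcal/mol barrier in electronic energy above the separated molecules at ωB97M-V/def2-TZVP//B3LYP-D3(BJ)/def2-SVP in the gas phase on the endo sulfur at more-substituted end path.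

The exo form of the same pairing comes next: C9-C5 has made 39% of its change in bond order at the transition state of the exo sulfur at more-substituted end path, and C3-S2 has made 28% of its change in bond order. This path shows a 12.2 kcal/mol barrier in electronic energy above the separated molecules at ωB97M-V/def2-TZVP//B3LYP-D3(BJ)/def2-SVP in the gas phase on the exo sulfur at more-substituted end path.

Now let sulfur go to C9, in the exo form: C3-C5 has made 25% of its change in bond order at the transition state of the exo sulfur at less-substituted end path, and C9-S2 has made 55% of its change in bond order. The calculation assigns this path an 11.1 kcal/mol barrier in electronic energy above the separated molecules at ωB97M-V/def2-TZVP//B3LYP-D3(BJ)/def2-SVP in the gas phase on the exo sulfur at less-substituted end path.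

In the endo form of that pairing, C3-C5 has made 23% of its change in bond order at the transition state of the endo sulfur at less-substituted end path, and C9-S2 has made 57% of its change in bond order. This path comes to a 9.4 kcal/mol barrier in electronic energy above the separated molecules at ωB97M-V/def2-TZVP//B3LYP-D3(BJ)/def2-SVP in the gas phase on the endo sulfur at less-substituted end path.

Now set the two forms of each pairing side by side. With sulfur on C9, going from the endo sulfur at less-substituted end path to the exo sulfur at less-substituted end path raises the barrier in electronic energy above the separated molecules at ωB97M-V/def2-TZVP//B3LYP-D3(BJ)/def2-SVP in the gas phase by 1.7 kcal/mol, from 9.4 kcal/mol to 11.1 kcal/mol. In the calculation, the endo sulfur at less-substituted end path is favoured over the exo sulfur at less-substituted end path, of the paths computed. With sulfur on C3, the barrier in electronic energy above the separated molecules at ωB97M-V/def2-TZVP//B3LYP-D3(BJ)/def2-SVP in the gas phase on the exo sulfur at more-substituted end path, 12.2 kcal/mol, and that on the endo sulfur at more-substituted end path, 11.7 kcal/mol, are about the same. Across the pairings, going from the endo sulfur at more-substituted end path to the endo sulfur at less-substituted end path lowers the barrier in electronic energy above the separated molecules at ωB97M-V/def2-TZVP//B3LYP-D3(BJ)/def2-SVP in the gas phase by 2.3 kcal/mol, from 11.7 kcal/mol to 9.4 kcal/mol. Over all four paths, the lowest barrier in electronic energy above the separated molecules at ωB97M-V/def2-TZVP//B3LYP-D3(BJ)/def2-SVP in the gas phase in the series is 9.4 kcal/mol, on the endo sulfur at less-substituted end path. The four barriers span a range of 2.8 kcal/mol between the lowest and the highest value of the barrier in electronic energy above the separated molecules at ωB97M-V/def2-TZVP//B3LYP-D3(BJ)/def2-SVP in the gas phase in the series.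

And the products? The pairing with sulfur on C3 shows a reaction energy of -32.8 kcal/mol in electronic energy between the separate, relaxed molecules of the two sides at ωB97M-V/def2-TZVP//B3LYP-D3(BJ)/def2-SVP in the gas phase on the endo sulfur at more-substituted end path, and a reaction energy of -33.6 kcal/mol in electronic energy between the separate, relaxed molecules of the two sides at ωB97M-V/def2-TZVP//B3LYP-D3(BJ)/def2-SVP in the gas phase on the exo sulfur at more-substituted end path. The pairing with sulfur on C9 shows a reaction energy of -32.5 kcal/mol in electronic energy between the separate, relaxed molecules of the two sides at ωB97M-V/def2-TZVP//B3LYP-D3(BJ)/def2-SVP in the gas phase on the exo sulfur at less-substituted end path, and a reaction energy of -32.4 kcal/mol in electronic energy between the separate, relaxed molecules of the two sides at ωB97M-V/def2-TZVP//B3LYP-D3(BJ)/def2-SVP in the gas phase on the endo sulfur at less-substituted end path.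

What sets the four transition states apart? Begin with the pair of new bonds on each path: in rising order of the synchronicity at the transition state: the endo sulfur at less-substituted end path, 0.59, and the exo sulfur at less-substituted end path, 0.63, about the same; the exo sulfur at more-substituted end path, 0.85, and the endo sulfur at more-substituted end path, 0.86, about the same. Then ask where each one stands on its path. For sulfur going to C3, the transition state of the endo sulfur at more-substituted end path is early, and the transition state of the exo sulfur at more-substituted end path is early. For sulfur going to C9, the transition state of the exo sulfur at less-substituted end path is central, and the transition state of the endo sulfur at less-substituted end path is central. Which new bond has come further in this pairing? At the transition state of the endo sulfur at less-substituted end path, C3-C5 is less advanced than C9-S2, and C9-S2 is further along than C3-C5 at the transition state of the exo sulfur at less-substituted end path.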